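What does this step do to its atoms, and what becomes of its barrier: `C=[N:1][C:7](C)(N(C)C)[NH:4][CH3:8]>>C=[N:1][CH3:8].[H]/[N:4]=[C:7](\C)N(C)C`?

The bonds to name are these: C8-N1 has to form, while N4-C8 and C7-N1 have to break. The steps of one class all share one pattern of changing bonds between the same elements; in this step a carbon-nitrogen bond forms, two carbon-nitrogen bonds break and a carbon-nitrogen single bond becomes a double bond; the members are steps that start from one molecule, taken from a public data set and computed anew. The sorting looks at the changing bonds and at which of them share an atom, at nothing beyond in the molecule; the members hold up to 10 non-hydrogen atoms.

Now the reactant, read from its drawing. It is one open-chain molecule built round C7, a saturated carbon with four different neighbours: a methyl group, a dimethylamino group, N1 and N4. N1 is an imine nitrogen, with a double bond to a methylene carbon and a single bond to C7. N4 is a secondary amine nitrogen, and it bears one hydrogen, C7 and the methyl carbon C8. That methyl carbon has three hydrogens of its own, and N4 is its one bonded neighbour in the reactant. The reacting atoms are N1, C7, N4 and C8, and at the saddle point they form a ring of four atoms. Two molecules stand on the product side. In the imine `C=[N:1][CH3:8]`, the new bond C8-N1 gives N1 the methyl carbon C8 as its partner beside the methylene carbon. In the amidine `[H]/[N:4]=[C:7](\C)N(C)C`, C7-N4 rises to a double bond; N4 now bears a single hydrogen, and C7 has three neighbours: N4, its methyl group and its dimethylamino group.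

B3LYP-D3(BJ)/def2-SVP, gas phase, for energies, geometries and harmonic frequencies alike; in this class one molecule passes through the saddle point, and both barriers count from the minimum at the reactant end of the path. No vibration is ever at rest; what all of them keep at absolute zero is the zero-point energy, and its change enters the barrier. -2.7 kcal/mol: that is the correction of this step, whose barrier is 77.9 kcal/mol in electronic energy and 75.2 kcal/mol with zero-point energy. 156 steps counted for the class: a median correction of -2.5 kcal/mol, four in five between -3.6 kcal/mol and -1.6 kcal/mol; this step's correction lies inside that range. The rule to carry over: electronic barrier less 2.5 kcal/mol gives the barrier with zero-point energy, within 1.1 kcal/mol for at least four in five counted steps. Here: 75.4 kcal/mol with the median correction, 75.2 kcal/mol by the calculation: 0.2 kcal/mol apart, inside the margin.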